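`O=[C:3]=[C:7](F)F.CO[C:1]#[CH:2]>>CO[C:1]1=[CH:2][C:7](F)(F)[C:3]1=O`

`O=[C:3]=[C:7](F)F.Cl[C:1]#[CH:2]>>O=[C:3]1[C:7](F)(F)[CH:2]=[C:1]1Cl`

Read from left to right, both reactions drawn here are of one class: each is a [2+2] cycloaddition of a ketene with an alkyne to a cyclobutenone.

The single change between the two structures: the alkyne of the methoxy member carries a methoxy group on C1, bound through its oxygen, and the alkyne of the chloro member carries a chlorine atom there. The rest of the drawing is identical. The partner in both is a ketene: C3 holds the oxygen as a carbonyl and is double-bonded to C7, and C7 holds two fluorines. The alkyne is terminal, with C2 bearing a hydrogen and joined to C1 by a triple bond. In both members two bonds form, C7-C2 and C3-C1, and none breaks outright. C7-C3 drops to a single bond, and C1-C2 is triple in the alkyne and double in the product. The changed group sits directly on C1, an atom that gains a bond. Each product is a four-membered ring ketone with one ring double bond. In it, C3 is the carbonyl carbon and C7 keeps both fluorines.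

The barriers are given in electronic energy, all of them at B3LYP-D3(BJ)/def2-SVP; the zero of both barriers is the separated molecules; no structure is optimised anew in the solvent model: the geometries are the gas-phase ones; at 1.0 kcal/mol or less a gap counts as too close to call.

In the gas phase the calculation gives 2.8 kcal/mol for the methoxy member and 7.9 kcal/mol for the chloro member; the methoxy member's is the lower by 5.1 kcal/mol.

In a conductor-like polarizable continuum model of toluene, the methoxy member has a barrier of 2.3 kcal/mol and the chloro member one of 7.3 kcal/mol; the methoxy member's is the lower by 5.0 kcal/mol.

With the change of medium the methoxy member's barrier moves by -0.5 kcal/mol and the chloro member's by -0.6 kcal/mol; with its sign, as the chloro member's barrier less the methoxy member's, the gap reads +5.1 kcal/mol and then +5.0 kcal/mol: a move of 0.1 kcal/mol.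

With 66 pairs of 59 reactions of this class counted, barriers move by 0.8 kcal/mol in the median, gaps by 0.3 kcal/mol, each taken without its sign; in eight of ten pairs the gap moves by 0.8 kcal/mol at most; where the gap is called in the gas phase, in 57 pairs, the order holds in the conductor-like model of toluene in 56, turns in none and is too close to call in 1; this pair is among those counted.

Should a further pair of this class come up, the gap in the gas phase carries over to the conductor-like model of toluene as it is, within 0.8 kcal/mol in eight cases of ten; a barrier by itself moves by 0.8 kcal/mol in the median, at least twice as far as a gap (0.3 kcal/mol); these numbers are on the change of medium alone, not on how true the continuum model is.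

This pair's gap moves by 0.1 kcal/mol, within the allowance of 0.8 kcal/mol; the methoxy member has the lower barrier in the gas phase and in the conductor-like model of toluene alike: the order holds.

How often such an estimate holds was counted on some computed cases of the class; for further cases it may hold less often.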